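Start with what sits on the reacting atoms, as drawn in this step: `[CH3:4][OH:5].C1CC([C:6](C2CC2)=[O:8])C1>>[CH2:4]=[O:5].C1CC([C@H:6](C2CC2)[OH:8])C1`. The step drawn here, read from left to right, is an uncatalysed transfer of two hydrogens from an alcohol to a carbonyl group. What stands on the left? The alcohol is methanol, `[CH3:4][OH:5]`. Its carbon C4 carries three hydrogens, and one of them is named H4; its oxygen O5 carries the hydroxyl hydrogen H5. The carbonyl partner is a ketone, `[O:8]=[C:6](C1CCC1)C1CC1`. Its carbonyl carbon C6 is double-bonded to O8 and carries two rings as its substituents. Which rings are they? One is a cyclopropyl ring of three carbons, the other a cyclobutyl ring of four carbons, and each is joined through a single ring carbon. So the carbonyl carbon bears no hydrogen as drawn, and its oxygen bears none either.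

Which bonds change? Look at H4 to begin with: H4-C4 breaks and H4-C6 forms, so this hydrogen passes from carbon to carbon. Now take H5: O5-H5 breaks and H5-O8 forms, so this one passes from oxygen to oxygen. What becomes of the two carbon-oxygen bonds? C4-O5 rises to a double bond, and C6-O8 drops to a single bond. No bond of either ring is among those that change, and the other two hydrogens on C4 stay where they are.

What stands on the right? Formaldehyde, `[CH2:4]=[O:5]`, and the secondary alcohol `[OH:8][C@H:6](C1CCC1)C1CC1`. In that alcohol C6 now bears the former H4, the new hydroxyl group of O8 and the former H5, and the two rings: four different groups, drawn with one definite configuration at C6.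

Counted from the separated molecules: electronic energies, gas phase, geometries from B3LYP-D3(BJ)/def2-SVP throughout. At B3LYP/def2-SVP this step's barrier is 30.1 kcal/mol, at B3LYP-D3(BJ)/def2-SVP 24.1 kcal/mol: a move by -6.0 kcal/mol. In its class, 51 steps computed alike, the same change comes to -5.2 kcal/mol in the median and to between -6.9 kcal/mol and -4.1 kcal/mol in eight of ten: this step lies inside that span. In eight of ten or more of these steps the class's median, added to the barrier at B3LYP/def2-SVP, gave the barrier at B3LYP-D3(BJ)/def2-SVP to within 1.7 kcal/mol: on a next step of the class computed alike allow for that much. For this step too the sum came within the allowance: 24.9 kcal/mol, 0.8 kcal/mol from its barrier at B3LYP-D3(BJ)/def2-SVP; with nothing added the two barriers lie 6.0 kcal/mol apart; this step is one of the 51 steps counted. B3LYP-D3(BJ)/def2-SVP puts this step's barrier too low: on the same geometries ωB97M-V/def2-TZVP gives 32.9 kcal/mol.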